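Let us walk through this one slowly, you and I. Begin with the ring of atoms in which the bonds change. Trace it in the reactant `C[C@H:5]([C:7]#N)/[C:4](O)=[NH+:6]\[CH2-:2]`: C2 is bonded to N6, N6 to C4, C4 to C5, and C5 carries the cyano carbon C7. That is a chain of five atoms, and when C7 meets C2 the chain becomes a ring of five atoms at the transition state. What sits on these atoms? C2 is a methylene end drawn with a negative charge, N6 next to it is drawn with a positive charge, C4 bears a hydroxyl group, and C5 bears a methyl group and the cyano group.

Now look at the product `C/[CH:5]=[C:4](\O)[NH:6][CH2:2][C:7]#N`. The cyano group has moved. C2-C7 forms, and C5-C7 breaks. In the drawings the double bond moves as well: C4-N6 drops to a single bond, and C4-C5 rises to a double bond. The formal charges on C2 and N6 are gone in the product.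

Which questions does that leave you with? How high is the climb? Where on the way does the transition state lie? And do the two bonds to C7 change together, or one after the other? Hold these open while we follow the path.

Two conventions are needed for that. For the energies, barriers are counted from the minimum at the reactant end of the path; unless something else is named they are given in electronic energy, in the gas phase, at B3LYP-D3(BJ)/def2-SVP. For the bonds, by bond order is meant the Wiberg bond order in the IAO basis.

How high, then? For the top of the path the calculation gives a barrier of 14.7 kcal/mol in electronic energy above the minimum at the reactant end of the path at B3LYP-D3(BJ)/def2-SVP in the gas phase. On the same geometries it gives a barrier of 15.4 kcal/mol in electronic energy above the minimum at the reactant end of the path at ωB97M-V/def2-TZVP//B3LYP-D3(BJ)/def2-SVP in the gas phase.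

Where is that top? According to the calculation, the transition state lies at 18% of the stretch of the path in which the bonds change.

Now step along the path just past it and keep your eye on C7, the carbon that sits between its old partner and its new one. How long are its two contacts there, and what bond order does each one carry? The calculation finds that 25% into the stretch of the path in which the bonds change, the electronic energy at B3LYP-D3(BJ)/def2-SVP in the gas phase stands at 14.3 kcal/mol above the minimum at the reactant end of the path; C2-C7 is 2.14 Å long (bond order 0.37), C5-C7 is 1.56 Å long (0.90).

What do you look at next? Stay with the same two distances and go to the very end of the stretch, where the cyano group has reached the place it holds in the product. Read the energy there as well, counted from the same minimum. The calculation finds that 100% into that stretch the energy stands at -15.3 kcal/mol; C2-C7 is 1.49 Å long (bond order 1.02), C5-C7 is 2.37 Å long (0.09).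

That leaves the question of sequence for the two bonds to C7. What does the calculation say about it? Its answer is that along the path C5-C7 lags behind C2-C7.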